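Dimethylcarbamoyl member: `CN(C)C(=O)[C@H:9]1[CH2:7][C:1](=O)[O:2]1>>CN(C)C(=O)[CH:9]=[CH2:7].O=[C:1]=[O:2]`. Propyl member: `CCC[C@H:9]1[CH2:7][C:1](=O)[O:2]1>>CCC[CH:9]=[CH2:7].O=[C:1]=[O:2]`. As drawn, from left to right, either reaction is a loss of carbon dioxide from a beta-lactone ([2+2] cycloreversion to an alkene).

Same in both: a four-membered ring of C1, O2, C9 and C7. C1 is the ring's carbonyl carbon, with its second oxygen outside the ring. C7 is a methylene, and C9 is a stereocentre with one hydrogen and one substituent. The dimethylcarbamoyl member and the propyl member open in the same way: C7-C1 breaks and C9-O2 breaks. No bond forms between atoms that were apart. The two remaining ring bonds are kept: C7-C9 rises to a double bond, and O2-C1 rises to a double bond. C1 leaves with both its oxygens as carbon dioxide, `O=C=O`, the same molecule from each member.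

The one changed thing is the group on C9, which sits directly on a reacting atom, at one end of the broken C9-O2 bond. In the dimethylcarbamoyl member, that group is an amide carbonyl joined to C9 through its carbon, with two methyls on its nitrogen. In the propyl member, it is a straight three-carbon chain. The alkene products are `[CH2:7]=[CH:9]C(=O)N(C)C` for the dimethylcarbamoyl member and `[CH2:7]=[CH:9]CCC` for the propyl member, each with its group still on C9 and with C7 as the methylene end.

All barriers here come from one level, B3LYP-D3(BJ)/def2-SVP, in the gas phase; at 1.0 kcal/mol or less a gap counts as too close to call; a barrier means, for both members, the height above the reactant at its lowest located minimum; each structure is optimised at B3LYP-D3(BJ)/def2-SVP, and the harmonic frequencies are computed on it at the same level; the free energies are for 298.15 K, each molecule taken as an ideal gas at 1 atm. In electronic energy, the dimethylcarbamoyl member has a barrier of 38.4 kcal/mol and the propyl member one of 36.0 kcal/mol; the propyl member's is the lower by 2.4 kcal/mol. The barriers in free energy are 35.3 kcal/mol for the dimethylcarbamoyl member and 32.6 kcal/mol for the propyl member: the propyl member has the lower barrier, by 2.7 kcal/mol. Going from electronic energy to free energy, the barrier of the dimethylcarbamoyl member moves by -3.1 kcal/mol, that of the propyl member by -3.4 kcal/mol; with its sign, as the propyl member's barrier less the dimethylcarbamoyl member's, the gap reads -2.4 kcal/mol and then -2.7 kcal/mol: a move of 0.3 kcal/mol. Over 196 counted pairs, made of 106 reactions of this class, a barrier's move has a median size of 3.1 kcal/mol, a gap's move one of 0.3 kcal/mol, and eight of ten gaps move by no more than 0.7 kcal/mol; of the 151 pairs whose gap is called in electronic energy, the order in free energy is the same in 142, the reverse in none and too close to call in 9; this pair is among those counted. For a further pair of this class, what the gap is in electronic energy serves as the estimate in free energy, and eight of ten stay within 0.7 kcal/mol of that; the barriers themselves move at least twice as far: 3.1 kcal/mol in the median against 0.3 kcal/mol; the 0.7 kcal/mol comes from the spread of the gaps' moves and says nothing of the error of the harmonic treatment. For this pair the gap's move is 0.3 kcal/mol: within the 0.7 kcal/mol that covers eight cases of ten; the order of the two holds, with the propyl member the lower in electronic energy as in free energy.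

How often such an estimate holds was counted on some computed cases of the class; for further cases it may hold less often.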